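Take the groups at the reacting atoms as drawn in `N[CH:4]=[O:5].NNC[CH3:8]>>NNC[CH2:8][CH:4](N)[OH:5]`. One molecule is formamide: C4 carries one hydrogen and an amino group, and a double bond joins it to O5. The other is ethylhydrazine: C8 is the methyl carbon at the end of its ethyl group and carries three hydrogens, H8 among them. The one carbon neighbour of C8 is a methylene carbon, and that carbon bears the hydrazine chain, two nitrogens in a row, the inner one with one hydrogen and the outer one with two. The inner nitrogen thus stands next to the methylene carbon and is not attached to C8 itself. Steps of two public data sets, computed anew, with the same pattern of forming, breaking and order-changing bonds between the same elements make up its class. The step joins the two molecules into one. C4-C8 forms, a new carbon-carbon bond between the formamide carbon and the methyl carbon. C8-H8 breaks, and H8 moves from C8 to O5, where O5-H8 forms. C4-O5 drops to a single bond. At the saddle point the reacting atoms C4, C8, H8 and O5 form a ring of four atoms. The amino group on C4 and the whole hydrazine chain stay as drawn, and no bond to nitrogen changes. The product, `NNC[CH2:8][CH:4](N)[OH:5]`, is new in its C4-C8 bond and its hydroxyl group: C4 now bears a hydroxyl group, an amino group, one hydrogen and the carbon chain, and C8 is a methylene carbon with two hydrogens. Electronic energies in the gas phase, barriers from the separated molecules; both levels on geometries from B3LYP-D3(BJ)/def2-SVP. 76.7 kcal/mol at M06-2X/def2-TZVP, 76.1 kcal/mol at ωB97M-V/def2-TZVP: this step's barrier moves by -0.6 kcal/mol between the two. Over 89 steps of the class, computed alike, that change has a median of +0.6 kcal/mol; its middle eight tenths run from -0.9 kcal/mol to +1.2 kcal/mol: this step lies inside that span. A next step of this class computed alike: its barrier at M06-2X/def2-TZVP plus the class's median, give or take 1.5 kcal/mol, is what to expect at ωB97M-V/def2-TZVP: it held in eight of ten or more of these steps. For this step the sum is 77.3 kcal/mol and the barrier at ωB97M-V/def2-TZVP 76.1 kcal/mol: 1.2 kcal/mol apart, within the allowance; taken as it is, the barrier at M06-2X/def2-TZVP misses that at ωB97M-V/def2-TZVP by 0.6 kcal/mol; this step is one of the 89 steps counted.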